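Which bonds have to be made and broken, and between which labelled atoms? Read them off the reaction as drawn: `N#C[C:10]1=[C:6](C#N)[C@@H:1]2[CH2:9][CH2:11][C@H:7]1[CH:5]=[C:3]2c1cccnc1>>N#C[c:10]1[c:6](C#N)[cH:1][c:3](-c2cccnc2)[cH:5][cH:7]1.[CH2:9]=[CH2:11]`. The step drawn here, read from left to right, is a retro-Diels-Alder loss of an alkene from a bicyclooctadiene to an arene.

What is the reactant? Its two bridgehead carbons are C1 and C7, each bearing one hydrogen, and three bridges of two carbons run between them. One bridge is C6-C10, drawn as a double bond, with a cyano group on each of its carbons; C6 is bonded to C1 and C10 to C7. Another is C3-C5, also drawn double. C3 is bonded to C1 and carries a pyridine ring, joined through the carbon beta to its nitrogen, while C5 bears one hydrogen and is bonded to C7. The remaining bridge is saturated: two methylene carbons, with C9 on C1 and C11 on C7.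

What has to break? Two bonds: C1-C9 and C7-C11. And what has to be made? No bond appears between atoms that were unbonded; every other change lies in the order of a bond already present. C9-C11 rises to a double bond, and that pair of carbons leaves as ethene, `C=C`. In the six-membered ring through C1, C6, C10, C7, C5 and C3, the bonds C1-C6, C1-C3, C10-C7 and C7-C5 gain double-bond character, while C6-C10 and C5-C3, drawn double in the reactant, become bonds of the arene. The other product is `N#C[c:10]1[cH:7][cH:5][c:3](-c2cccnc2)[cH:1][c:6]1C#N`: what is new in it is the benzene ring, with the two cyano groups on neighbouring carbons, the pyridine ring on C3, and one hydrogen each on C1, C5 and C7.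

Counted from the reactant at its lowest located minimum: electronic energies, gas phase, geometries from B3LYP-D3(BJ)/def2-SVP throughout. From B3LYP-D3(BJ)/def2-SVP to ωB97M-V/def2-TZVP this step's barrier goes from 30.9 kcal/mol to 36.7 kcal/mol: by +5.8 kcal/mol. The class's own record, 78 steps computed alike: a median move of +6.8 kcal/mol, eight of ten from +6.0 kcal/mol to +8.0 kcal/mol: this step lies under the lower end of that span. A next step of this class computed alike: its barrier at B3LYP-D3(BJ)/def2-SVP plus the class's median, give or take 1.2 kcal/mol, is what to expect at ωB97M-V/def2-TZVP: it held in eight of ten or more of these steps. On this step itself 30.9 kcal/mol with the median added gives 37.7 kcal/mol, 1.0 kcal/mol from the 36.7 kcal/mol at ωB97M-V/def2-TZVP: within that allowance.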